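`[H]/[O+]=[C-:7]/[N:8](N)/[C:4](N)=N/C`

Three atoms make up the ring in which the bonds change at the saddle point: C7, N8 and C4. The reactant `[H]/[O+]=[C-:7]/[N:8](N)/[C:4](N)=N/C` carries a formally negative carbon, C7, doubly bonded to a protonated, formally positive oxygen and singly bonded to N8. N8 in turn bears an amino group and the carbon C4, which holds an amino group of its own and a double bond to a methyl-substituted nitrogen. In the product `C/N=[C:4](N)/[C:7](O)=[N:8]/N` the carbon C4, with both of its nitrogen substituents, sits on C7. Two bonds have to change for that. C7-C4 forms, and C4-N8 breaks. The amidine carbon thus moves from the nitrogen to the neighbouring carbon, while the bond between C7 and N8 stays in place and is drawn double in the product; the oxygen ends as a hydroxyl group and the formal charges are gone.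

The drawn structures settle the connectivity and leave the energetics open. How high is the saddle point of this shift above the reactant minimum? How does the product minimum lie against the reactant minimum? And how much do these answers move when the level of theory is changed while the structures are kept? Only three stationary points were optimised, and only once; every other level enters as single points on them.

A convention is needed at this point: energies are given in electronic energy at B3LYP-D3(BJ)/def2-SVP in the gas phase, unless something else is named, and a barrier is counted from the minimum at the reactant end of the path. For the climb to the saddle point the calculation gives a 39.5 kcal/mol barrier in electronic energy above the minimum at the reactant end of the path at B3LYP-D3(BJ)/def2-SVP in the gas phase. Across the whole step it gives a reaction energy in electronic energy between the minima at the two ends of the path at B3LYP-D3(BJ)/def2-SVP in the gas phase that comes to -37.4 kcal/mol.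

The next level to consider has the same name apart from the dispersion correction. Here the calculation gives a 39.3 kcal/mol barrier in electronic energy above the minimum at the reactant end of the path at B3LYP/def2-SVP//B3LYP-D3(BJ)/def2-SVP in the gas phase, and set against B3LYP-D3(BJ)/def2-SVP, B3LYP/def2-SVP//B3LYP-D3(BJ)/def2-SVP moves the barrier, counted from the minimum at the reactant end of the path, by 0.3 kcal/mol, which counts as about the same, both in electronic energy in the gas phase. For the step as a whole the same single points yield a reaction energy in electronic energy between the minima at the two ends of the path at B3LYP/def2-SVP//B3LYP-D3(BJ)/def2-SVP in the gas phase that comes to -37.6 kcal/mol.

The third level differs in both parts of its name. Between the two minima the calculation gives a reaction energy in electronic energy between the minima at the two ends of the path at ωB97M-V/def2-TZVP//B3LYP-D3(BJ)/def2-SVP in the gas phase that comes to -34.0 kcal/mol. For the climb it gives a 39.7 kcal/mol barrier in electronic energy above the minimum at the reactant end of the path at ωB97M-V/def2-TZVP//B3LYP-D3(BJ)/def2-SVP in the gas phase. As to the displacement of that value, set against B3LYP-D3(BJ)/def2-SVP, ωB97M-V/def2-TZVP//B3LYP-D3(BJ)/def2-SVP moves the barrier, counted from the minimum at the reactant end of the path, by 0.2 kcal/mol, which counts as about the same, both in electronic energy in the gas phase.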